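The two reacting carbons each carry a halogen in the reaction as drawn, `F[CH2:1][C:7][Cl:2]>>F/[CH:1]=[CH:7]/[Cl:2]`: a fluorine on C1 and the chlorine Cl2 on C7. As drawn, from left to right, this step is a 1,2-shift of hydrogen in a singlet carbene. The reactant is a neutral molecule of six atoms, and its skeleton is one unbranched chain running from the fluorine through C1 and C7 to Cl2. C1 is a saturated carbon with four neighbours: the fluorine, C7, the named hydrogen H1 and a second hydrogen that bears no label. C7 is the carbene centre. It has two neighbours, C1 and Cl2, and carries no hydrogen. The chlorine is attached directly to the carbene carbon, while the fluorine stands one atom away from it, on the carbon that holds H1. Neither structure contains a ring, and neither carries a formal charge. The unnamed hydrogen stays on C1 and takes no part in the bond changes as drawn. Two bonds to H1 are at stake: H1-C1 breaks and H1-C7 forms, so the hydrogen passes between neighbouring carbons, and no atom leaves or joins the molecule. C1-C7, a single bond in the reactant, rises to a double bond. In the product, an alkene, each carbon now bears one halogen and one hydrogen, and the fluorine and Cl2 are drawn trans across the double bond. B3LYP-D3(BJ)/def2-SVP, gas phase, for energies, geometries and harmonic frequencies alike; in this class one molecule passes through the saddle point, and both barriers count from the reactant at its lowest located minimum. Vibrations keep half a quantum each even at absolute zero: the zero-point energy; its change on the way to the saddle point goes into the barrier. In electronic energy 13.1 kcal/mol, with zero-point energy 11.0 kcal/mol: this reaction's correction comes to -2.1 kcal/mol. In the 117 reactions counted for this class the median correction is -2.0 kcal/mol, four in five from -2.6 kcal/mol to -1.6 kcal/mol. What to try on a further reaction of the class: take off 2.0 kcal/mol, allow a margin of 0.6 kcal/mol; at least four cases in five stayed inside that. 13.1 kcal/mol less 2.0 kcal/mol leaves 11.1 kcal/mol; computed: 11.0 kcal/mol; the gap, 0.1 kcal/mol, lies inside the margin.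

How often such an estimate holds was counted on some computed cases of the class; for further cases it may hold less often.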